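The step is drawn as `C[N:7]=[C:6]=[N:5]CC#N.C[C:4](=[O:1])[OH:2]>>C/[N:7]=[C:6](/[NH:5]CC#N)[O:1][C:4](C)=[O:2]`. On the left, C6 stands between N5 and N7, with a double bond to each. N7 carries a methyl group, and N5 carries a methylene group that bears the cyano group. In the acid, C4 carries a methyl group, O1 is the carbonyl oxygen, and O2 is the hydroxyl oxygen that holds H2.

Across the arrow, two bonds form and one breaks. O2-H2 breaks and N5-H2 forms, which moves H2 from one molecule to the other. C6-O1 is the new bond that joins the two molecules. In the same step N5-C6 drops to a single bond, O1-C4 drops to a single bond, and C4-O2 rises to a double bond. The step drawn here, read from left to right, is an addition of a carboxylic acid to a carbodiimide over a ring of six, giving the O-acylisourea.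

How high is the saddle point between these two ends, and does its height stay one number from one kind of energy to the next? Barriers are counted from the separated molecules; unless something else is named they are given in electronic energy, in the gas phase, at ωB97M-V/def2-TZVP//B3LYP-D3(BJ)/def2-SVP. The calculation finds an 8.3 kcal/mol barrier at ωB97M-V/def2-TZVP//B3LYP-D3(BJ)/def2-SVP in the gas phase, in electronic energy, above the separated molecules.

What do the vibrations add to this? Zero-point energy is the vibrational energy that a molecule keeps even in the lowest level of each of its vibrations. With this term included, the saddle point has a 6.9 kcal/mol barrier at ωB97M-V/def2-TZVP//B3LYP-D3(BJ)/def2-SVP in the gas phase, in electronic energy with zero-point energy, above the separated molecules. Going from electronic energy to electronic energy with zero-point energy at B3LYP-D3(BJ)/def2-SVP in the gas phase lowers the barrier, counted from the separated molecules, by 1.4 kcal/mol.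

Enthalpy is the next kind of energy, and for it the saddle point has a 6.5 kcal/mol barrier at ωB97M-V/def2-TZVP//B3LYP-D3(BJ)/def2-SVP in the gas phase, in enthalpy, above the separated molecules.

And free energy? Here the calculation places the saddle point at an 18.8 kcal/mol barrier at ωB97M-V/def2-TZVP//B3LYP-D3(BJ)/def2-SVP in the gas phase, in free energy (harmonic, 1 atm), above the separated molecules. Going from electronic energy to free energy (harmonic, 1 atm) at B3LYP-D3(BJ)/def2-SVP in the gas phase raises the barrier, counted from the separated molecules, by 10.5 kcal/mol.

How much does the treatment of the low modes matter? That treatment is the next choice, and it gives a 19.6 kcal/mol barrier at ωB97M-V/def2-TZVP//B3LYP-D3(BJ)/def2-SVP in the gas phase, in free energy (low modes after Grimme, 1 atm), above the separated molecules.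

The standard state is the last choice. The harmonic route then gives a 16.9 kcal/mol barrier at ωB97M-V/def2-TZVP//B3LYP-D3(BJ)/def2-SVP in the gas phase, in free energy (harmonic, 1 M), above the separated molecules. The route with the treated low modes gives a 17.7 kcal/mol barrier at ωB97M-V/def2-TZVP//B3LYP-D3(BJ)/def2-SVP in the gas phase, in free energy (low modes after Grimme, 1 M), above the separated molecules.

Where does the step lead? The step shows a reaction energy of -8.7 kcal/mol at B3LYP-D3(BJ)/def2-SVP in the gas phase, in electronic energy, between the minima at the two ends of the path. The step has a reaction energy of -10.0 kcal/mol at ωB97M-V/def2-TZVP//B3LYP-D3(BJ)/def2-SVP in the gas phase, in electronic energy, between the minima at the two ends of the path.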